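Read from the structures as drawn, the step is `O=[C:7]=[CH2:3].c1coc([C:6]#[CH:1])c1>>O=[C:7]1[CH2:3][CH:1]=[C:6]1c1ccco1`. As drawn, from left to right, this step is a [2+2] cycloaddition of a ketene with an alkyne to a cyclobutenone. On the left stand two molecules. The ketene `O=[C:7]=[CH2:3]` is a chain of three heavy atoms joined by two double bonds: the methylene carbon C3, the central carbon C7 and the oxygen on C7. Two hydrogens sit on C3, and C7 carries none. The alkyne `c1coc([C:6]#[CH:1])c1` is terminal: one hydrogen sits on C1, and C6 carries a furan ring, attached through the ring carbon next to the ring oxygen. On the right stands one molecule, `O=[C:7]1[CH2:3][CH:1]=[C:6]1c1ccco1`, whose ring of four carbons is made up of C7, C3, C1 and C6. Two bonds form between the two molecules. C3-C1 forms between the methylene end of the ketene and the terminal carbon of the alkyne. C7-C6 forms between the central carbon of the ketene and the alkyne carbon that bears the furan ring. In the drawing, C3-C7 drops to a single bond and C6-C1 drops to a double bond. The furan ring now stands on an alkene carbon, C6, which is directly bonded to the carbonyl carbon C7. In this class two molecules become one; both reaction energies are differences between the separate, relaxed molecules of the two sides, product side less reactant side; the geometries, the harmonic frequencies and the energies all come from one level, B3LYP-D3(BJ)/def2-SVP in the gas phase. In electronic energy the reaction energy is -44.6 kcal/mol, with zero-point energy -39.3 kcal/mol: this step's correction comes to +5.3 kcal/mol. Every vibration keeps some energy even at absolute zero, its zero-point energy; two molecules end as one, so free motion has turned into further vibrations, and the product side holds more zero-point energy. Taking every class together, over 22,029 computed steps in which two molecules become one, none larger than 28 non-hydrogen atoms, the middle one of the corrections is +4.5 kcal/mol; four in five stay between +3.4 kcal/mol and +5.6 kcal/mol; a step of an unknown class can go by this: add 4.5 kcal/mol to its electronic reaction energy, give or take 1.1 kcal/mol. That margin comes from the classes counted, most of them cycloadditions, and holds less often outside them. Counting this class alone, 76 steps give a median correction of +4.0 kcal/mol, four in five between +3.5 kcal/mol and +5.2 kcal/mol; the step told here stands over that range. To estimate the reaction energy with zero-point energy of a further step of this class, add 4.0 kcal/mol to its electronic reaction energy and allow 1.2 kcal/mol, as far as that range reaches from the median; the margins told here describe the correction's spread, not the reaction energy's accuracy. For this step the count of molecules alone leads to -40.1 kcal/mol, the calculation to -39.3 kcal/mol: a gap of 0.8 kcal/mol, inside the count's margin of 1.1 kcal/mol. The class's rule, worked likewise: -44.6 kcal/mol plus 4.0 kcal/mol gives -40.6 kcal/mol, 1.3 kcal/mol from the computed -39.3 kcal/mol, outside the class's margin of 1.2 kcal/mol; on this step the rule by the count of molecules is the closer of the two.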